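Let us begin with what all four paths share. You have two partners, the dipole `C=C/[CH:7]=[N+:1](/C)[CH2-:8]` and the alkene `C/[CH:4]=[CH:9]\OC(F)(F)F`. Read the dipole atom by atom. N1 stands in the middle, carries a methyl group and bears the formal positive charge. C7 is doubly bonded to N1 and carries a vinyl group. C8 is a methylene end with the formal negative charge. In the alkene, C4 carries a methyl group, C9 carries the trifluoromethoxy group, and the two groups are drawn cis across the double bond.

What must happen in every case? Two new bonds form, one from C7 and one from C8, each to a carbon of the alkene. C7-N1 drops to a single bond, and the alkene's double bond drops to a single bond as well. The product is a ring of five atoms, with the vinyl group still on C7 and the methyl group still on N1.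

So where do the paths part? Here is one pairing, on path 4: `C=C/[CH:7]=[N+:1](/C)[CH2-:8].C/[CH:4]=[CH:9]\OC(F)(F)F>>C=C[C@@H:7]1[N:1](C)[CH2:8][C@H:4](C)[C@@H:9]1OC(F)(F)F`. C7-C9 forms and C8-C4 forms. In this ring, C9 stands beside C7, and C4 stands beside C8. Path 3 makes the same two bonds. Here is the other pairing, on path 1: `C=C/[CH:7]=[N+:1](/C)[CH2-:8].C/[CH:4]=[CH:9]\OC(F)(F)F>>C=C[C@H:7]1[N:1](C)[CH2:8][C@H:9](OC(F)(F)F)[C@@H:4]1C`. Now C7-C4 forms and C8-C9 forms, which puts C4 beside C7 and C9 beside C8. Path 2 makes this pair as well. Each pairing then comes under two names, taken from the methyl group on the alkene: path 4 and path 2 are exo, path 1 and path 3 are endo.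

That leaves you with some open questions. What do the new bonds look like at each saddle point? Which barrier belongs to which pairing and which name? And what do the charges on the alkene carbons do from path to path?

Take the geometries now. One convention for what comes later: charges are IAO charges and bond orders are Wiberg bond orders in the IAO basis, at B3LYP-D3(BJ)/def2-SVP. How far have the bonds come? The transition state is early in all four paths. Now go through the paths one at a time. On path 4, C7-C9 at the transition state of path 4, 2.60 Å, is longer than C8-C4, 2.26 Å. On path 1, the other pairing under the name endo, C8-C9 at the transition state of path 1, 2.27 Å, is shorter than C7-C4, 2.52 Å. Path 2 has that pairing under the name exo, and C8-C9 at the transition state of path 2, 2.28 Å, is shorter than C7-C4, 2.60 Å. Path 3 brings you back to the pairing of path 4, and C7-C9 at the transition state of path 3, 2.45 Å, is longer than C8-C4, 2.30 Å.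

How high are the barriers, then? As you read any figure from here on, unless the sentence names something else, read every energy as electronic energy at ωB97M-V/def2-TZVP on geometries from B3LYP-D3(BJ)/def2-SVP in the gas phase and every barrier as measured from the separated molecules. Set the four side by side, in rising order of the barrier in electronic energy above the separated molecules at ωB97M-V/def2-TZVP//B3LYP-D3(BJ)/def2-SVP in the gas phase: path 2, 2.8 kcal/mol, and path 4, 2.8 kcal/mol, and path 3, 3.0 kcal/mol, and path 1, 3.1 kcal/mol, about the same. Across the series the calculation has a range of 0.3 kcal/mol between the lowest and the highest value of the barrier in electronic energy above the separated molecules at ωB97M-V/def2-TZVP//B3LYP-D3(BJ)/def2-SVP in the gas phase in the series. Now look at path 2 and path 4, where the barrier in electronic energy above the separated molecules at ωB97M-V/def2-TZVP//B3LYP-D3(BJ)/def2-SVP in the gas phase of path 4 and that of path 2 lie 0.0 kcal/mol apart, which counts as about the same. For the verdict, path 2 and path 4 lie too close to name a winner.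

What about the charges? Take C9, the carbon that bears the oxygen. Path 4 shows C9 with a charge of -0.03 e at the transition state of path 4, and path 1 shows C9 with a charge of -0.01 e at the transition state of path 1. Path 2 shows C9 with a charge of 0.00 e at the transition state of path 2, and path 3 shows C9 with a charge of -0.03 e at the transition state of path 3. Now C4, the carbon that bears the methyl group. Path 4 shows C4 with a charge of -0.16 e at the transition state of path 4, and path 1 shows C4 with a charge of -0.18 e at the transition state of path 1. Path 2 shows C4 with a charge of -0.18 e at the transition state of path 2, and path 3 shows C4 with a charge of -0.16 e at the transition state of path 3.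

Turn to the finished rings, in rising order of the reaction energy in electronic energy between the separate, relaxed molecules of the two sides at ωB97M-V/def2-TZVP//B3LYP-D3(BJ)/def2-SVP in the gas phase: path 1, -70.0 kcal/mol, and path 3, -69.6 kcal/mol, about the same; path 2, -67.8 kcal/mol, and path 4, -67.8 kcal/mol, about the same.

One last question: how far do these barriers hang on the method? Path 4 has a barrier on path 4 of -0.7 kcal/mol in electronic energy above the separated molecules at B3LYP-D3(BJ)/def2-SVP in the gas phase. Path 1 has a barrier on path 1 of 0.2 kcal/mol in electronic energy above the separated molecules at B3LYP-D3(BJ)/def2-SVP in the gas phase. Path 2 has a barrier on path 2 of -1.0 kcal/mol in electronic energy above the separated molecules at B3LYP-D3(BJ)/def2-SVP in the gas phase. Path 3 has a barrier on path 3 of 0.2 kcal/mol in electronic energy above the separated molecules at B3LYP-D3(BJ)/def2-SVP in the gas phase.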